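`COc1ccc([N+:3]([CH-:6][C:9](C)=[CH2:5])=[CH2:4])cc1>>COc1ccc([N:3]2[CH:6]=[C:9](C)[CH2:5][CH2:4]2)cc1`

`COc1cccc([N+:3]([CH-:6][C:9](C)=[CH2:5])=[CH2:4])c1>>COc1cccc([N:3]2[CH:6]=[C:9](C)[CH2:5][CH2:4]2)c1`

Taken from left to right as drawn, the one reaction is a 1,5-electrocyclisation of a C-vinyl azomethine ylide and so is the other.

The 4-methoxyphenyl member and the 3-methoxyphenyl member share one reacting chain, and the drawn change in that chain is identical. On the left-hand side stands an open-chain molecule with formal charges: a positive N3 joined by a double bond to the methylene carbon C4 and by a single bond to C6, which carries the negative charge; C6 is bonded to C9, which bears a methyl group and a double bond to the methylene carbon C5. On the right-hand side stands a neutral molecule with a five-membered ring of N3, C4, C5, C9 and C6. The new bond is C4-C5, which closes the ring. No bond is gone from the drawing. N3-C4 drops to a single bond, C9-C5 drops to a single bond, and C6-C9 rises to a double bond. The one group changed is the aryl group on N3: a 4-methoxyphenyl group in the one member, a 3-methoxyphenyl group in the other. On each side this aryl group sits on N3, an atom whose bonds change. The methoxy group itself stands further off, on the benzene ring: opposite the ring carbon bound to N3 in the 4-methoxyphenyl member, and one ring carbon removed from it in the 3-methoxyphenyl member.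

What is compared throughout is the electronic reaction energy at B3LYP-D3(BJ)/def2-SVP; reaction energies are ranked with their signs, the more negative being the lower, and not ranked at 1.0 kcal/mol or less apart; either member's reaction energy is a difference between the reactant and the product, each at its lowest located minimum: right-hand side less left-hand side; the four numbers rest on the structures optimised in the gas phase. The 4-methoxyphenyl member's reaction energy in the gas phase amounts to -43.1 kcal/mol, the 3-methoxyphenyl member's to -45.9 kcal/mol; the two differ by 2.8 kcal/mol, with the 3-methoxyphenyl member the lower. Taken in a conductor-like polarizable continuum model of toluene, the reaction energy is -42.8 kcal/mol in the 4-methoxyphenyl member's case and -45.7 kcal/mol in the 3-methoxyphenyl member's; the two differ by 2.9 kcal/mol, with the 3-methoxyphenyl member the lower. The difference, the 3-methoxyphenyl member's reaction energy less the 4-methoxyphenyl member's, is what a formal exchange would cost or give: the 3-methoxyphenyl member's reaction forwards together with the 4-methoxyphenyl member's backwards. From the gas phase to the conductor-like model of toluene, +0.3 kcal/mol is the shift of the 4-methoxyphenyl member's reaction energy and +0.2 kcal/mol that of the 3-methoxyphenyl member's; the difference was -2.8 kcal/mol and becomes -2.9 kcal/mol: a change of 0.1 kcal/mol. In this class, where 122 pairs of 78 reactions are counted, the median shift of a reaction energy is 0.9 kcal/mol in size, the median change of a difference 0.4 kcal/mol; eight in ten differences change by 0.7 kcal/mol or less; a lower member is named in the gas phase in 107 pairs; in the conductor-like model of toluene that member stays lower in 100, gives way in none, and the call is too close in 7; this pair is part of that count. In the case of one more pair from this class, the difference in the conductor-like model of toluene can be put equal to the one in the gas phase, a rule that is off by 0.7 kcal/mol or less eight times out of ten; of the 107 ranked pairs the ranking survives in 100; the 0.4 kcal/mol of a difference compares with 0.9 kcal/mol for a reaction energy on its own: at least double; agreement between the two settings is counted; the accuracy of the continuum model is a separate matter. For this pair the rule is off by 0.1 kcal/mol, a miss within the 0.7 kcal/mol that covers eight pairs in ten; in the gas phase as in the conductor-like model of toluene, the lower reaction energy belongs to the 3-methoxyphenyl member.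

How often such an estimate holds was counted on some computed cases of the class; for further cases it may hold less often.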